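`C/[CH:9]=[CH:3]/[CH2:8][B-:2](F)(F)[N+:4](C1OCCO1)=[CH2:6]`

Six atoms make up the ring in which the bonds change: C6, N4, B2, C8, C3 and C9. The step as drawn is `C/[CH:9]=[CH:3]/[CH2:8][B-:2](F)(F)[N+:4](C1OCCO1)=[CH2:6]>>C[C@H:9]([CH2:6][N:4](C1OCCO1)[B:2](F)F)[CH:3]=[CH2:8]`.

The step drawn here, read from left to right, is a transfer of the allyl group from boron to the imine carbon within the adduct of an allylborane with an imine, over a ring of six, giving an aminoborane.

What do the structures say about the bonds? In the reactant, B2 carries two fluorines and is bonded to C8 and N4. N4 bears a ring of five atoms with two oxygens in it and is doubly bonded to C6. C9 bears a methyl group and is doubly bonded to C3. C9-C6 forms and C8-B2 breaks. C3-C8 rises to a double bond. C9-C3 drops to a single bond, and N4-C6 drops to a single bond.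

How high is the saddle point between these two structures? A starting convention is needed: here the level is ωB97M-V/def2-TZVP//B3LYP-D3(BJ)/def2-SVP in the gas phase, energies are told in electronic energy and a barrier is measured from the reactant at its lowest located minimum, save where something else is named. The path computed for this step runs through the boat saddle point. The calculation finds a barrier of 14.1 kcal/mol in electronic energy above the reactant at its lowest located minimum at ωB97M-V/def2-TZVP//B3LYP-D3(BJ)/def2-SVP in the gas phase.

Does that number stay put when the kind of energy changes? Vibrations enter with zero-point energy, which gives a barrier of 14.4 kcal/mol in electronic energy with zero-point energy above the reactant at its lowest located minimum at ωB97M-V/def2-TZVP//B3LYP-D3(BJ)/def2-SVP in the gas phase. Enthalpy then brings a barrier of 13.6 kcal/mol in enthalpy above the reactant at its lowest located minimum at ωB97M-V/def2-TZVP//B3LYP-D3(BJ)/def2-SVP in the gas phase. The next step along this line is a barrier of 15.9 kcal/mol in free energy (harmonic, 1 atm) above the reactant at its lowest located minimum at ωB97M-V/def2-TZVP//B3LYP-D3(BJ)/def2-SVP in the gas phase.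

The treatment of low modes after Grimme places the entropy of each vibration between that of a harmonic oscillator and that of a free rotor, the softer the vibration the closer to the rotor, while zero-point energy and enthalpy stay harmonic. With it the calculation arrives at a barrier of 15.5 kcal/mol in free energy (low modes after Grimme, 1 atm) above the reactant at its lowest located minimum at ωB97M-V/def2-TZVP//B3LYP-D3(BJ)/def2-SVP in the gas phase.

What does the standard state do? One treatment of the vibrations gives a barrier of 15.9 kcal/mol in free energy (harmonic, 1 M) above the reactant at its lowest located minimum at ωB97M-V/def2-TZVP//B3LYP-D3(BJ)/def2-SVP in the gas phase. The other gives a barrier of 15.5 kcal/mol in free energy (low modes after Grimme, 1 M) above the reactant at its lowest located minimum at ωB97M-V/def2-TZVP//B3LYP-D3(BJ)/def2-SVP in the gas phase.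

And the level of theory, with the geometries kept as they are? Side by side, the barrier in electronic energy above the reactant at its lowest located minimum in the gas phase, always with the saddle point and the minima on both sides as optimised at B3LYP-D3(BJ)/def2-SVP, comes to 10.1 kcal/mol at B3LYP-D3(BJ)/def2-SVP, 10.2 kcal/mol at B3LYP-D3(BJ)/6-31G(d), 11.9 kcal/mol at B3LYP-D3(BJ)/def2-TZVP, 14.2 kcal/mol at ωB97X-D/6-311+G(d,p) and 14.1 kcal/mol at ωB97M-V/def2-TZVP. Going through them in turn, set against B3LYP-D3(BJ)/def2-SVP, B3LYP-D3(BJ)/6-31G(d)//B3LYP-D3(BJ)/def2-SVP moves the barrier, counted from the reactant at its lowest located minimum, by 0.1 kcal/mol: the two values count as about the same; both barriers are in electronic energy in the gas phase. Next, set against B3LYP-D3(BJ)/def2-SVP, B3LYP-D3(BJ)/def2-TZVP//B3LYP-D3(BJ)/def2-SVP raises the barrier, counted from the reactant at its lowest located minimum, by 1.8 kcal/mol; both barriers are in electronic energy in the gas phase. Then, set against B3LYP-D3(BJ)/def2-SVP, ωB97X-D/6-311+G(d,p)//B3LYP-D3(BJ)/def2-SVP raises the barrier, counted from the reactant at its lowest located minimum, by 4.1 kcal/mol; both barriers are in electronic energy in the gas phase.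

What happens to the barrier once a solvent enters the calculation? For the first model, at B3LYP-D3(BJ)/def2-SVP, in electronic energy, a conductor-like polarizable continuum model of toluene in place of the gas phase raises the barrier, counted from the reactant at its lowest located minimum, by 1.3 kcal/mol. For the second, at B3LYP-D3(BJ)/def2-SVP, in electronic energy, the SMD (solvation model based on density) continuum model of toluene in place of the gas phase raises the barrier, counted from the reactant at its lowest located minimum, by 1.4 kcal/mol. For the third, at B3LYP-D3(BJ)/def2-SVP, in electronic energy, a conductor-like polarizable continuum model of acetonitrile in place of the gas phase raises the barrier, counted from the reactant at its lowest located minimum, by 2.4 kcal/mol. For the fourth, at B3LYP-D3(BJ)/def2-SVP, in electronic energy, the SMD (solvation model based on density) continuum model of acetonitrile in place of the gas phase raises the barrier, counted from the reactant at its lowest located minimum, by 2.8 kcal/mol.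

Where does the step lead?

The path shows a reaction energy of -24.1 kcal/mol in electronic energy between the minima at the two ends of the path at B3LYP-D3(BJ)/def2-SVP in the gas phase.

The path also shows a reaction energy of -25.7 kcal/mol in electronic energy between the minima at the two ends of the path at ωB97M-V/def2-TZVP//B3LYP-D3(BJ)/def2-SVP in the gas phase.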